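Bonds to make in `COC(=O)[C:8](C#N)=[N+:4]=[N-:6].CC[C:5](C)=[S:9]>>CC[C@:5]1(C)[N:6]=[N:4][C@:8](C#N)(C(=O)OC)[S:9]1`: C8-S9 forms and N6-C5 forms. Nothing is drawn as breaking outright. C8-N4 drops to a single bond, and S9-C5 drops to a single bond.

Reading the left side: C8 carries the ester group and the cyano group and is joined to N4, and N4 to the terminal N6. On the other partner, C5 carries a methyl group and an ethyl group and is double-bonded to S9. The right side is a ring of five atoms, running C5, N6, N4, C8, S9, with N4 and N6 still joined to each other. As drawn, from left to right, this step is a 1,3-dipolar cycloaddition of a diazo compound to a thiocarbonyl group.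

Note to self: the open questions here all circle one saddle point and the several numbers that can be quoted for it. How high does it stand? Counted from what? With the geometries held fixed, how far does the value move when the method changes? And where does the path end up?

The level is ωB97M-V/def2-TZVP//B3LYP-D3(BJ)/def2-SVP in the gas phase and the energies are given in electronic energy, unless something else is named; a barrier is counted from the separated molecules. The step has a barrier in electronic energy above the separated molecules at ωB97M-V/def2-TZVP//B3LYP-D3(BJ)/def2-SVP in the gas phase that comes to 13.7 kcal/mol. For the same saddle point, the calculation also has a barrier in electronic energy above the complex of the two partners at ωB97M-V/def2-TZVP//B3LYP-D3(BJ)/def2-SVP in the gas phase that comes to 19.5 kcal/mol.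

How far apart do the two zeros lie for the method that made the geometries? Counted from the complex of the two partners the barrier in electronic energy at B3LYP-D3(BJ)/def2-SVP in the gas phase is 9.0 kcal/mol higher than counted from the separated molecules. Keep basis-set superposition in mind: with a double-zeta basis, partners that sit close use each other's basis functions, so the complex and the saddle point both come out a few kcal/mol too low relative to the separated molecules.

Now the other variable: keep the structures as they are and swap the method. What does the same saddle point cost then? In the calculation, with the saddle point and the minima on both sides kept as optimised at B3LYP-D3(BJ)/def2-SVP, the barrier in electronic energy above the separated molecules in the gas phase comes to 7.7 kcal/mol at B3LYP-D3(BJ)/def2-SVP, 7.2 kcal/mol at PBE0-D3(BJ)/def2-SVP, 15.0 kcal/mol at ωB97X-D/6-311+G(d,p), 17.4 kcal/mol at ωB97X-D/def2-TZVP and 13.7 kcal/mol at ωB97M-V/def2-TZVP. Next, each one against the method of the geometries, one at a time. Set against B3LYP-D3(BJ)/def2-SVP, PBE0-D3(BJ)/def2-SVP//B3LYP-D3(BJ)/def2-SVP moves the barrier, counted from the separated molecules, by 0.5 kcal/mol, which counts as about the same, both in electronic energy in the gas phase. Next in the row, set against B3LYP-D3(BJ)/def2-SVP, ωB97X-D/6-311+G(d,p)//B3LYP-D3(BJ)/def2-SVP raises the barrier, counted from the separated molecules, by 7.3 kcal/mol, both in electronic energy in the gas phase. Alongside it, set against B3LYP-D3(BJ)/def2-SVP, ωB97X-D/def2-TZVP//B3LYP-D3(BJ)/def2-SVP raises the barrier, counted from the separated molecules, by 9.7 kcal/mol, both in electronic energy in the gas phase.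

Now the other end of the path, with the ring closed. The path ends with a reaction energy in electronic energy between the minima at the two ends of the path at ωB97M-V/def2-TZVP//B3LYP-D3(BJ)/def2-SVP in the gas phase that comes to -16.9 kcal/mol. The step shows a reaction energy in electronic energy between the minima at the two ends of the path at B3LYP-D3(BJ)/def2-SVP in the gas phase that comes to -9.3 kcal/mol.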